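Faced with `CCC[C@@H]1Cc2n[nH]cc2C[C@H]1[N@@H+:7](CCC)[C@@:6](Oc1ccccc1)(OC(C)(C)C)[O-:9].[O:1]=[c:8]1[nH:2]cccc1>>[N:7](CCC)([C@@:6](OC(C)(C)C)([OH:9])Oc1ccccc1)[C@@H]1Cc2c(C[C@H]1CCC)n[nH]c2.[c:8]1([OH:1])cccc[n:2]1`, the forecaster thought that adjacent ammonium and alkoxide centres would be badly unstable in the gas phase, with nothing to screen the charges.

In kind, the step is a proton relay via 2-pyridone that turns a zwitterionic tetrahedral adduct into the neutral form.

What do the structures show? As drawn, N7 bears H7 and a formal positive charge, O9 bears a formal negative charge, and both are bonded to C6. C6 also carries a phenoxy and a tert-butoxy group. The pyridone bears H2 on N2 and has its carbonyl oxygen at O1. The new bonds are O9-H2 and H7-O1; N7-H7 and N2-H2 break.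

How high should the barrier be? The forecaster expected the collapse to neutral products to be strongly downhill. It pictured the pyridone bridging the two charged centres in a preorganised ring. It concluded that the main cost would be a small reorganisation of that ring.

How far should each proton have moved at the transition state? The forecaster judged the alkoxide to be by far the strongest base present. It reasoned that H2 should therefore be largely on O9 at the saddle point, with O9-H2 only slightly stretched beyond a normal hydroxyl bond. It thought that the ammonium proton would be less eager to go to a neutral carbonyl oxygen. It expected H7 to be only partly transferred, with H7-O1 well above a normal hydroxyl length.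

How high is the barrier in the calculation? Behind both geometries and energies stands OrbMol v2, a neural network potential. Counting starts at the minimum on the reactant side, in gas-phase electronic energy; in that minimum the molecules form a single complex. For this relay the calculation finds a 9.4 kcal/mol barrier. The blind forecast of 3.0 kcal/mol for the barrier lies 6.4 kcal/mol under the calculated value. Only one starting arrangement and conformer of the partners was followed.

How far have the two protons left their nitrogens at the transition state? The reactant side has N7-H7 measuring 1.04 Å at the start of the path and an N2-H2 distance of 1.04 Å at the reactant end. N7-H7 at the transition state, 1.23 Å, is shorter than N2-H2, 1.52 Å. Bond orders are Wiberg's, from GFN2-xTB. The saddle point has a bond order of 0.52 for N7-H7 at the saddle point and a bond order of 0.20 for N2-H2.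

What do the heavier atoms around the moving protons show? Around C6 the transition state has a bond order of 1.08 for C6-O9 and a bond order of 0.86 for N7-C6. On the pyridone it has a bond order of 1.30 for O1-C8.

How close does H2 stand to O9? The product has O9-H2 measuring 1.00 Å at the end of the path. The transition state has a bond order of 0.65 for O9-H2 at the saddle and an O9-H2 distance of 1.06 Å in the transition structure. The forecast of 1.10 Å for O9-H2 is 0.04 Å longer than the calculated value.

And H7 at O1? The product has H7-O1 at 0.99 Å at the path's product end. The transition state has a bond order of 0.36 for H7-O1 in the transition state and an H7-O1 distance of 1.29 Å at the saddle point. The forecast of 1.35 Å for H7-O1 is 0.06 Å longer than the calculated value. The potential stands in for ωB97M-V/def2-TZVPD. The energy of the saddle point was lowered by three tenths of a kcal/mol, to match DFT on like steps. Electronic energies contain no zero-point energy, while a hydrogen moves in this step.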